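`[CH2:2]=[N+:1]=[N-:5].C[C:8]([N+](=O)[O-])=[CH2:6]>>C[C@@:8]1([N+](=O)[O-])[N:5]=[N:1][CH2:2][CH2:6]1`

`[CH2:2]=[N+:1]=[N-:5].CC(=O)N[C:8](C)=[CH2:6]>>CC(=O)N[C@:8]1(C)[N:5]=[N:1][CH2:2][CH2:6]1`

The two reactions drawn here belong to one class: read from left to right, each is a 1,3-dipolar cycloaddition of a diazo compound to an alkene.

One group separates the two drawings: the nitro member has a nitro group on C8, and the acetamido member has an acetamido group there, attached through its amide nitrogen. The diazo compound in both is diazomethane, a chain of C2, N1 and N5, drawn with a positive formal charge on N1 and a negative one on N5. The alkene in both is a propene: a methylene end, C6, is double-bonded to C8, and C8 also carries a methyl group. Two new bonds form. C2-C6 joins the diazo carbon to the methylene end of the alkene, and N5-C8 joins the terminal nitrogen to the substituted alkene carbon. No bond breaks outright. C6-C8 drops to a single bond, and C2-N1 drops to a single bond too. N1-N5 is drawn double on both sides of the arrow. The changed group sits directly on C8, an atom that takes on a new bond. Each product is a five-membered ring of N5, N1, C2, C6 and C8, and in it C8 carries N5, C6, the methyl group and the nitro or acetamido group.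

A barrier means, for both members, the height above the separated molecules; a gap is called only where it is larger than 1.0 kcal/mol; both levels are asked on one set of geometries, optimised at B3LYP-D3(BJ)/def2-SVP; all barriers here are electronic energies in the gas phase.

At B3LYP/def2-SVP, the nitro member has a barrier of 11.8 kcal/mol and the acetamido member one of 19.4 kcal/mol; the nitro member's is the lower by 7.6 kcal/mol.

The barriers at B3LYP-D3(BJ)/def2-SVP are 5.6 kcal/mol for the nitro member and 12.4 kcal/mol for the acetamido member: the two lie 6.8 kcal/mol apart, and the nitro member has the lower barrier.

The barriers move by -6.2 kcal/mol for the nitro member and by -7.0 kcal/mol for the acetamido member between B3LYP/def2-SVP and B3LYP-D3(BJ)/def2-SVP; with its sign, as the acetamido member's barrier less the nitro member's, the gap reads +7.6 kcal/mol and then +6.8 kcal/mol: a move of 0.8 kcal/mol.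

For the 122 pairs counted in this class, which 139 reactions make up, the median size of a barrier's move is 7.0 kcal/mol, that of a gap's move 0.5 kcal/mol; 1.1 kcal/mol or less holds for eight of ten gaps; where the gap is called at B3LYP/def2-SVP, in 102 pairs, the order holds at B3LYP-D3(BJ)/def2-SVP in 97, turns in none and is too close to call in 5; this pair is among those counted.

Should a further pair of this class come up, the gap at B3LYP-D3(BJ)/def2-SVP is estimated as the gap at B3LYP/def2-SVP, plus or minus 1.1 kcal/mol in eight cases of ten; a barrier by itself moves by 7.0 kcal/mol in the median, at least twice as far as a gap (0.5 kcal/mol); these numbers leave aside how near either level comes to the truth.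

Worked on this pair: a move of 0.8 kcal/mol, within the 1.1 kcal/mol that eight of ten keep; the order of the two holds, with the nitro member the lower at B3LYP/def2-SVP as at B3LYP-D3(BJ)/def2-SVP.

How often such an estimate holds was counted on some computed cases of the class; for further cases it may hold less often.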